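The bonds I have to make in `Cl/[CH:5]=[CH:7]/[CH:3]=[O:8].CCO[CH:1]=[C:6](C)C>>CCO[C@@H:1]1[O:8][CH:3]=[CH:7][C@@H:5](Cl)[C:6]1(C)C` are C5-C6 and O8-C1. C5-C7, C3-O8 and C6-C1 each drop to a single bond, and C7-C3 rises to a double bond. As drawn, from left to right, this step is a hetero-Diels-Alder reaction of a heterodiene with an alkene. On the drawing, C1 carries the ethoxy group, C5 the chlorine and C6 its two methyl groups, and the product holds a six-membered ring of C1, O8, C3, C7, C5 and C6.

The transition state is exo, with the ethoxy group as the reference group, and its reacting atoms form a ring of six atoms. That saddle point and the minima on both sides were optimised at B3LYP-D3(BJ)/def2-SVP; each other level in this account is a single point on those structures.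

A barrier quoted in a paper is a barrier at some level. How high is this one at the level of the geometry? What number does each other level put on it? And what does the reaction energy come to at each of them?

Unless something else is named, barriers are counted from the separated molecules and given in electronic energy, in the gas phase, at B3LYP-D3(BJ)/def2-SVP. At the geometry's own level, the step has a 9.6 kcal/mol barrier above the separated molecules, in electronic energy at B3LYP-D3(BJ)/def2-SVP in the gas phase. A first single point on these structures brings a 21.8 kcal/mol barrier above the separated molecules, in electronic energy at B3LYP/6-31G(d)//B3LYP-D3(BJ)/def2-SVP in the gas phase. With the functional of the geometry's level and another basis set, the result is a 15.4 kcal/mol barrier above the separated molecules, in electronic energy at B3LYP-D3(BJ)/def2-TZVP//B3LYP-D3(BJ)/def2-SVP in the gas phase. Keeping that basis set and changing the functional, the calculation arrives at a 17.5 kcal/mol barrier above the separated molecules, in electronic energy at ωB97M-V/def2-TZVP//B3LYP-D3(BJ)/def2-SVP in the gas phase.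

Now the other end of the path, the product against the two starting molecules. The geometry's own level has a reaction energy that comes to -35.9 kcal/mol between the separate, relaxed molecules of the two sides, in electronic energy at B3LYP-D3(BJ)/def2-SVP in the gas phase. The first single point brings a reaction energy that comes to -23.9 kcal/mol between the separate, relaxed molecules of the two sides, in electronic energy at B3LYP/6-31G(d)//B3LYP-D3(BJ)/def2-SVP in the gas phase. The second gives a reaction energy that comes to -26.9 kcal/mol between the separate, relaxed molecules of the two sides, in electronic energy at B3LYP-D3(BJ)/def2-TZVP//B3LYP-D3(BJ)/def2-SVP in the gas phase. The third comes out with a reaction energy that comes to -37.0 kcal/mol between the separate, relaxed molecules of the two sides, in electronic energy at ωB97M-V/def2-TZVP//B3LYP-D3(BJ)/def2-SVP in the gas phase.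

Back to the barrier, this time as the gap between each single point and the level of the geometry. For the first single point, from B3LYP-D3(BJ)/def2-SVP to B3LYP/6-31G(d)//B3LYP-D3(BJ)/def2-SVP the barrier, counted from the separated molecules, rises by 12.2 kcal/mol; both barriers are in electronic energy in the gas phase. For the second, from B3LYP-D3(BJ)/def2-SVP to B3LYP-D3(BJ)/def2-TZVP//B3LYP-D3(BJ)/def2-SVP the barrier, counted from the separated molecules, rises by 5.8 kcal/mol; both barriers are in electronic energy in the gas phase. And for the third, from B3LYP-D3(BJ)/def2-SVP to ωB97M-V/def2-TZVP//B3LYP-D3(BJ)/def2-SVP the barrier, counted from the separated molecules, rises by 7.9 kcal/mol; both barriers are in electronic energy in the gas phase.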